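Which bonds change, and between which labelled atoms, in the step `c1ccc(C[C@H:3]([CH:9]=[CH2:5])[O:4][C:1]#[N:8])cc1>>c1ccc(C/[CH:3]=[CH:9]\[CH2:5][N:8]=[C:1]=[O:4])cc1`?

The reactant `[CH2:5]=[CH:9][C@@H:3](Cc1ccccc1)[O:4][C:1]#[N:8]` carries its oxygen, O4, on C3, and C3 is a stereocentre as drawn: besides O4 it bears a hydrogen, a benzyl group and a vinyl group made up of C9 and C5. On the other side of O4 sits a cyano group, with C1 bonded to O4 and triple-bonded to N8. The step drawn here, read from left to right, is a [3,3]-sigmatropic rearrangement of an allylic cyanate or thiocyanate to an isocyanate or isothiocyanate.

The six reacting atoms lie in one open chain in the reactant: N8, C1, O4, C3, C9, C5. One end of this chain is N8, the terminal nitrogen of the cyano group, which bears nothing beyond C1. The other end is C5, a methylene end with two hydrogens. C9 between them bears one hydrogen. One bond forms and one bond breaks: N8-C5 forms between the two chain ends, and O4-C3 breaks in the middle of the chain. At the saddle point the reacting atoms form a ring of six atoms. Four further bonds change their order in the same step. C1-O4 rises to a double bond. N8-C1 drops from a triple to a double bond. C3-C9 rises to a double bond. C9-C5 drops to a single bond. The phenyl ring of the benzyl group carries no reacting atom.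

What is new in the product `[O:4]=[C:1]=[N:8][CH2:5]/[CH:9]=[CH:3]\Cc1ccccc1` is the isocyanate group on the methylene carbon C5 and the double bond, cis as drawn, which leaves C3 with its benzyl group and one hydrogen and no stereocentre.

Counted from the reactant at its lowest located minimum; in this class one molecule passes through the saddle point; all at B3LYP-D3(BJ)/def2-SVP in the gas phase, the geometries and harmonic frequencies too. The energy that vibrations keep at absolute zero, the zero-point energy, differs between starting point and saddle point: that difference is added. A correction of -1.0 kcal/mol leads from 15.2 kcal/mol in electronic energy to 14.2 kcal/mol with zero-point energy. Over 168 counted reactions of the class: a median of -0.9 kcal/mol, -1.4 kcal/mol to -0.6 kcal/mol for four in five. For a further reaction of the class: its electronic barrier less 0.9 kcal/mol, margin 0.5 kcal/mol: enough in at least four of five counted reactions. 15.2 kcal/mol less 0.9 kcal/mol leaves 14.3 kcal/mol; computed: 14.2 kcal/mol; the gap, 0.1 kcal/mol, lies inside the margin.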